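`c1c[n:3][c:8]([N:1]=[N+:2]=[N-:5])cc1C1OCCO1`

Notes for later, so I can redo this from the drawing alone.

Start with the reactant. It is a pyridine, and its ring nitrogen is N3. The ring carbon next to N3 is C8, and C8 carries the azide chain. In that chain N1 sits on C8, N2 is the middle atom with the formal plus charge, and N5 is the end atom with the formal minus charge. The other ring neighbour of C8 is a carbon bearing hydrogen only. The carbon opposite the ring nitrogen carries a five-membered ring with two oxygens, and that group appears unchanged on both sides of the arrow.

Here is the step as drawn: `c1c[n:3][c:8]([N:1]=[N+:2]=[N-:5])cc1C1OCCO1>>c1c[n:3]2[n:5][n:2][n:1][c:8]2cc1C1OCCO1`.

The step drawn here, read from left to right, is an azide-tetrazole ring closure.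

Reading across the arrow, N5 is now bonded to N3, so N3-N5 forms. That closes a ring through N3, N5, N2, N1 and C8, fused to the pyridine ring along the edge shared by N3 and C8. The formal charges of the chain are gone on the right-hand side. C8-N1 and N2-N5 are in play as well, but the distance I follow here is the one from N3 to N5.

What is open? How high is the climb to the transition state? Where on the stretch of bond change does that transition state lie? Where does N3-N5 reach its midway mark? In how many stages do the bonds change? And how do the two ends of the path compare in energy?

Bookkeeping comes next: the level is B3LYP-D3(BJ)/def2-SVP in the gas phase and the energies are given in electronic energy, unless something else is named; a barrier is counted from the minimum at the reactant end of the path. Also, the charges are IAO charges and the bond orders are of Wiberg's kind, in the IAO basis.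

Now walk the path from the reactant end. The thing to look at is the gap between the ring nitrogen N3 and the chain end N5. 3% into the stretch of the path in which the bonds change, the electronic energy at B3LYP-D3(BJ)/def2-SVP in the gas phase stands at 14.3 kcal/mol above the minimum at the reactant end of the path; N3-N5 is 2.44 Å long (bond order 0.09).

Next stop is the saddle point, with the same pair of atoms in view. 47% into that stretch the energy stands at 20.4 kcal/mol; N3-N5 is 1.99 Å long (bond order 0.44). On its place along the path, the transition state comes at 47% of the stretch of the path in which the bonds change. Put in terms of the bond changes, judged by how far the bond changes have come, the transition state is early.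

The climb comes out as a 20.4 kcal/mol barrier in electronic energy above the minimum at the reactant end of the path at B3LYP-D3(BJ)/def2-SVP in the gas phase. Beside it stands a 20.0 kcal/mol barrier in electronic energy above the minimum at the reactant end of the path at ωB97M-V/def2-TZVP//B3LYP-D3(BJ)/def2-SVP in the gas phase.

And the midway mark of the new bond? N3-N5 is half changed at 60% of the stretch of the path in which the bonds change.

What about the bonds as a whole, in how many stages? Along the path the bonds change in one stage.

Then one more look at the distance from N3 to N5. 96% into the stretch of the path in which the bonds change, the electronic energy at B3LYP-D3(BJ)/def2-SVP in the gas phase stands at 6.0 kcal/mol above the minimum at the reactant end of the path; N3-N5 is 1.45 Å long (bond order 1.08). The point at 96% of that stretch is not the path's end: its energy stands 5.3 kcal/mol above the minimum at the product end of the path. The calculation gives a reaction energy of 0.7 kcal/mol in electronic energy between the minima at the two ends of the path at B3LYP-D3(BJ)/def2-SVP in the gas phase. With the geometries unchanged, a better level, ωB97M-V/def2-TZVP, gives this step a reaction energy of -5.0 kcal/mol. In electronic energy the step is therefore downhill, not uphill.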